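`C[C:7]#[N+:6][C-:10](c1ccc(Br)cc1)[CH:5]=[C:4](C)[CH3:3]>>C/[CH:7]=[N:6]/[C:10](c1ccc(Br)cc1)=[CH:5]\[C:4](C)=[CH2:3]`

`C[C:7]#[N+:6][C-:10](c1ccco1)[CH:5]=[C:4](C)[CH3:3]>>C/[CH:7]=[N:6]/[C:10](c1ccco1)=[CH:5]\[C:4](C)=[CH2:3]`

One class holds both reactions shown: taken from left to right as drawn, either one is a [1,6] shift of hydrogen from a methyl group, cis to the dipole on the far carbon of the vinyl group, to the nitrile carbon of a C-vinyl nitrile ylide, giving a 2-azatriene.

The 4-bromophenyl member and the 2-furyl member share the same named atoms. On the left-hand side of each stands a nitrile ylide: C7 carries a methyl group and a triple bond to N6, N6 is drawn with a positive formal charge, and C10, bonded to N6, is drawn with a negative one. C10 also carries C5, and C5 is double-bonded to C4, which bears two methyl groups; one of these is C3, holding H3. On the right-hand side stands an azatriene without formal charges, its chain running through C7, N6, C10, C5, C4 and C3. H3-C7 forms and H3-C3 breaks. C3-C4 rises to a double bond, and C3 is now a methylene end. C5-C10 rises to a double bond, and C4-C5 drops to a single bond. The triple bond joining C7 and N6 is drawn as a double bond on the right-hand side. The one group changed is the group on C10. In the 4-bromophenyl member it is a six-membered carbon ring with bromine opposite the point of attachment. In the 2-furyl member it is a five-membered ring attached through the carbon next to the ring oxygen. On both sides of each reaction this group stands directly on C10, an atom of C5-C10. It is bonded to neither C3 nor C7, the carbons that hold H3: N6 lies between C10 and C7, and C5 and C4 lie between C10 and C3.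

Reactants and products keep their gas-phase structures, and the solvent model is applied to these in a single-point calculation; either member's reaction energy is a difference between the reactant and the product, each at its lowest located minimum: right-hand side less left-hand side; what is compared throughout is the electronic reaction energy at B3LYP-D3(BJ)/def2-SVP; a difference of 1.0 kcal/mol or less is too close to call; above that, the lower reaction energy is the more negative or less positive one.

The 4-bromophenyl member has a reaction energy of -18.5 kcal/mol in the gas phase, the 2-furyl member one of -20.5 kcal/mol; the difference comes to 2.0 kcal/mol, and the lower value belongs to the 2-furyl member.

The 4-bromophenyl member's reaction energy in a conductor-like polarizable continuum model of toluene amounts to -18.4 kcal/mol, the 2-furyl member's to -20.6 kcal/mol; the 2-furyl member's reaction energy is the lower of the two, by 2.2 kcal/mol.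

The 2-furyl member's reaction energy less the 4-bromophenyl member's equals the energy of an exchange on paper, in which the 2-furyl member's reaction runs forwards and the 4-bromophenyl member's backwards.

Between the gas phase and the conductor-like model of toluene the shifts in reaction energy are +0.1 kcal/mol for the 4-bromophenyl member, -0.1 kcal/mol for the 2-furyl member; with its sign, the difference is -2.0 kcal/mol before and -2.2 kcal/mol after the change, 0.2 kcal/mol apart.

Within the class (123 counted pairs from 113 reactions), signs aside, the median is 0.2 kcal/mol for a reaction energy's shift and 0.2 kcal/mol for a difference's change, and 0.3 kcal/mol bounds the change in eight pairs out of ten; of 88 pairs with a lower member in the gas phase, that member is still the lower in the conductor-like model of toluene in 82, the other one in none, and the call is too close in 6; the pairs counted for the class include this pair.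

Given a further pair from this class, take the difference as it stands in the gas phase and use that value in the conductor-like model of toluene: eight pairs out of ten stay within 0.3 kcal/mol; the lower member stays the lower in 82 of 88 pairs that can be ranked; single reaction energies are shifted no more than differences in this class: 0.2 kcal/mol against 0.2 kcal/mol in the median; whether the continuum model is right in itself, these counts do not say.

Carried over unchanged, this pair's difference would be off by 0.2 kcal/mol, within the 0.3 kcal/mol allowed; and the 2-furyl member keeps the lower reaction energy from the gas phase to the conductor-like model of toluene.

How often such an estimate holds was counted on some computed cases of the class; for further cases it may hold less often.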